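`COC(=O)[c:11]1cc[c:9]([O:5][CH2:7]/[CH:4]=[CH:2]/C)[cH:6][cH:8]1`

Start with two bonds, C6-C2 to be made and O5-C7 to be broken, and keep your eye on them in the reaction as drawn: `COC(=O)[c:11]1cc[c:9]([O:5][CH2:7]/[CH:4]=[CH:2]/C)[cH:6][cH:8]1>>COC(=O)[C:11]1=[CH:8][C@H:6]([C@H:2](C)[CH:4]=[CH2:7])[C:9](=[O:5])C=C1`.

What else changes? On the left, O5 links C9 of the six-carbon ring to C7, the end of a chain that runs on through C4 to C2, and C2 carries a methyl group. The ester group sits on C11. On the right, C9-O5 rises to a double bond, and so does C7-C4, while C4-C2 drops to a single bond. Inside the ring, C6-C9 and C6-C8 each drop to a single bond, and C8-C11 rises to a double bond. The step drawn here, read from left to right, is a Claisen-type [3,3]-sigmatropic rearrangement of an allyl vinyl or allyl aryl ether, sulfide or amine.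

And what shape has the saddle point? Six of the eight labelled atoms form a ring there, and a bond that changes lies outside it. Those six lie roughly as in the boat form of cyclohexane, and you call that a boat. The saddle point and the minima on both sides were optimised at B3LYP-D3(BJ)/def2-SVP, and each other level you meet here is a single point on those geometries.

So how high is the barrier, and how far does that number differ from level to level? The level is B3LYP-D3(BJ)/def2-SVP in the gas phase, the energies are given in electronic energy and a barrier is counted from the reactant at its lowest located minimum, unless something else is named. Take the shifts now. For the first single point, going from B3LYP-D3(BJ)/def2-SVP to B3LYP/6-31G(d)//B3LYP-D3(BJ)/def2-SVP, in electronic energy in the gas phase, raises the barrier, counted from the reactant at its lowest located minimum, by 5.0 kcal/mol. For the second, going from B3LYP-D3(BJ)/def2-SVP to M06-2X/6-311+G(d,p)//B3LYP-D3(BJ)/def2-SVP, in electronic energy in the gas phase, raises the barrier, counted from the reactant at its lowest located minimum, by 6.2 kcal/mol.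

What are the barriers themselves? On the geometries optimised at B3LYP-D3(BJ)/def2-SVP, the saddle point's and those of the minima on both sides, the barrier in electronic energy above the reactant at its lowest located minimum in the gas phase comes to 36.0 kcal/mol at B3LYP-D3(BJ)/def2-SVP, 41.0 kcal/mol at B3LYP/6-31G(d) and 42.2 kcal/mol at M06-2X/6-311+G(d,p).

Now you turn to the reaction energies, level by level. The calculation gives a reaction energy that comes to 14.5 kcal/mol between the reactant and the product, each at its lowest located minimum, in electronic energy at B3LYP-D3(BJ)/def2-SVP in the gas phase. Next stands a reaction energy that comes to 17.4 kcal/mol between the reactant and the product, each at its lowest located minimum, in electronic energy at B3LYP/6-31G(d)//B3LYP-D3(BJ)/def2-SVP in the gas phase. The third entry is a reaction energy that comes to 13.5 kcal/mol between the reactant and the product, each at its lowest located minimum, in electronic energy at M06-2X/6-311+G(d,p)//B3LYP-D3(BJ)/def2-SVP in the gas phase.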